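How high is the barrier of the following step?

The reaction as drawn is `C(Nc1cc(C(F)(F)F)ccc1)[C@]1(C[C@H:8]([CH2:6]C(C1)(C)C)[O:5][C:9](=[O:3])C)C>>[OH:3][C:9](C)=[O:5].FC(c1cccc(NC[C@@]2(CC(C)([CH:6]=[CH:8]C2)C)C)c1)(F)F`.

The reaction is a loss of acetic acid from an acetate.

Which bonds have to change? Two bonds break, O5-C8 and C6-H6, and one forms, O3-H6. In the products the former H6 is bonded to O3 of acetic acid, and O5 is the carbonyl oxygen there. C9-O3 becomes a single bond, C9-O5 becomes a double bond, and C8-C6 becomes a double bond.

What stands around the reacting atoms? The saturated ring of the reactant has six carbon atoms. C8 bears the acetate, one hydrogen and a ring methylene group as its other neighbour. C6 bears two hydrogens, H6 among them, and its other ring neighbour carries two methyl groups. The amine nitrogen, with its aryl ring and trifluoromethyl group, stands on a side chain of a ring carbon two bonds from C8.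

How long are the breaking and forming bonds at the saddle point? The optimised reactant has O5-C8 of length 1.47 Å at the path's start and C6-H6 at 1.09 Å at the path's start. The computed saddle structure shows lengths of 1.42 Å for O3-H6 and 2.17 Å for O5-C8 and 1.25 Å for C6-H6 in the transition state. The acetic acid formed carries O3-H6 of length 0.98 Å at the path's product end.

How far has each bond changed at the transition state? Here, GFN2-xTB yielded the Wiberg bond orders. The two bonds to H6 show an O3-H6 bond order of 0.27 in the transition state and a C6-H6 bond order of 0.51. The bond between the acetate and the ring has an O5-C8 bond order of 0.22. Within the acetate, the computation finds a C9-O3 bond order of 1.42 and a C9-O5 bond order of 1.49. The new ring double bond appears with a C8-C6 bond order of 1.38.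

How high is the barrier, then? The origin of both geometries and energies is OrbMol v2, a neural network potential. The potential was trained to match ωB97M-V in def2-TZVPD. A small network taught on related steps at the potential's target DFT level corrected the electronic energies. For the energies, gas-phase free energy (low modes after Grimme, 1 atm and 298 K) is meant, counted from the minimum on the reactant side. The calculation finds an activation barrier of 31.3 kcal/mol. A single starting conformer stands behind the barrier.

Where does the step come out? The computed step has an energy of reaction of -2.7 kcal/mol from one end of the path to the other, the products lying together as one complex. Thermal terms stem from the potential without the correction.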